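Notes on the sulfine step, for later. Start from the drawing: `Clc1cccc(/[CH:2]=[S+:3]/[O-:1])c1.C[C:9]#[C:6]CC#N>>C[C:9]1=[C:6](CC#N)[C@@H:2](c2cccc(Cl)c2)[S:3][O:1]1`.

Left-hand molecule: C2 carries one hydrogen and a phenyl ring, and that ring has a chlorine meta to the point of attachment. C2 is double-bonded to S3. S3 bears the formal plus charge, and O1, singly bonded to S3, bears the formal minus charge. So the three atoms O1, S3 and C2 form a chain with a charged sulfur in the middle, and the aryl group sits on its carbon end. The chlorine stands on the ring, away from the reacting atoms.

Second molecule: C6 and C9 are the two carbons of the triple bond. C9 carries a methyl group. C6 carries a methylene, and that methylene carries the cyano group. Neither alkyne carbon has a hydrogen on it, and the cyano group is drawn unchanged on both sides of the arrow.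

Right-hand side: the product as drawn holds a five-membered ring of one oxygen, one sulfur and three carbons. Going round it: O1, S3, C2, C6, C9, and back to O1. It is drawn without formal charges, and C2 is now a stereocentre carrying its hydrogen and the aryl ring.

Reading off the changes: two bonds form, C2-C6 and O1-C9. C2-S3 drops to a single bond. C6-C9 is triple on the left and double on the right. So the methyl-bearing alkyne carbon ends up on oxygen, and the carbon with the methylene ends up on C2.

The step drawn here, read from left to right, is a 1,3-dipolar cycloaddition of a sulfine (a thiocarbonyl oxide) to an alkyne.

What to track from here: where on the path does the transition state lie, how high is it, and do the two new bonds change in one stage or one after the other?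

Conventions for everything below. The level is B3LYP-D3(BJ)/def2-SVP in the gas phase and the energies are given in electronic energy, unless something else is named; a barrier is counted from the complex of the two partners. Bond orders are Wiberg bond orders in the IAO basis.

Position of the saddle point comes next. The transition state lies at 38% of the stretch of the path in which the bonds change. Judged by how far the bond changes have come, the transition state is early.

Now its height. The calculation puts the saddle point at a barrier of 17.6 kcal/mol in electronic energy above the complex of the two partners at B3LYP-D3(BJ)/def2-SVP in the gas phase. Next to it goes a barrier of 24.1 kcal/mol in electronic energy above the complex of the two partners at ωB97M-V/def2-TZVP//B3LYP-D3(BJ)/def2-SVP in the gas phase.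

On to the molecule further along the path. The things to look at are the two contacts that become the new bonds, C2-C6 and O1-C9, and the energy at that point. 50% into the stretch of the path in which the bonds change, the electronic energy at B3LYP-D3(BJ)/def2-SVP in the gas phase stands at 15.0 kcal/mol above the complex of the two partners; C2-C6 is 2.08 Å long (bond order 0.51), O1-C9 is 2.03 Å long (0.44).

Now the question of how the two new bonds change. Along the path the bonds change in one stage. C2-C6 reaches half of its change at 49% of the stretch of the path in which the bonds change, and O1-C9 reaches half of its change at 57% of that stretch.

Then one more look at the same two contacts, and at the energy there.

98% into the stretch of the path in which the bonds change, the electronic energy at B3LYP-D3(BJ)/def2-SVP in the gas phase stands at 36.1 kcal/mol below the complex of the two partners; C2-C6 is 1.60 Å long (bond order 0.95), O1-C9 is 1.41 Å long (1.00). At 98% of that stretch the path is not yet at its end: the energy there lies 17.9 kcal/mol above the minimum at the product end of the path. The step comes with a reaction energy of -54.0 kcal/mol in electronic energy between the minima at the two ends of the path at B3LYP-D3(BJ)/def2-SVP in the gas phase. Oxidised sulfur needs a larger basis than def2-SVP. This step's reaction energy is better taken from ωB97M-V/def2-TZVP, which on the same geometries gives -48.0 kcal/mol.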